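Student: For the step `C[O:4][C:3](C)(C)[CH2:8]C>>C[O:4][C@@H:8](C)[CH:3](C)C`, how high is the barrier, and what does the transition state look like?

Tutor: The forecaster thought of an exchange in which O4 would migrate from C3 to C8 while H8 would migrate from C8 to C3. Let us check that picture against the drawing before going on. On the left, O4 carries a methyl group and sits on C3, and C3 also holds two methyl groups. Its neighbour C8 holds a methyl group and H8, along with one further hydrogen. On the right, O4 sits on C8 and the former H8 sits on C3. Two bonds break, C3-O4 and C8-H8, and two bonds form, C8-O4 and C3-H8.

Now follow the forecaster's reasoning, one step at a time. The forecaster reasoned that all four bond changes would come in one event. It argued that both migrating groups would have to bridge the same carbon-carbon bond at once. The barrier should then be set by the price of forcing a hydrogen and an oxygen into those bridging positions. The forecaster judged that exchanges of this kind would be among the slowest steps of their type. It also thought that the oxygen lone pairs would help the bridging oxygen somewhat and would hold the barrier down a little.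

For the shape of the saddle point, the forecaster pictured H8 roughly midway between C3 and C8. It assumed that O4 would bridge the two carbons with both carbon-oxygen distances stretched beyond a normal single bond. The forecaster reasoned that the exchange would have an intrinsic symmetry, and that the transition state should therefore stay central.

Those are the expectations, so let us go to the calculation, and take one question at a time. We need a convention for the energies before we can talk about height: unless something else is named, an energy here is an electronic energy at ωB97M-V/def2-TZVP on geometries from B3LYP-D3(BJ)/def2-SVP in the gas phase, and a barrier is counted from the minimum at the reactant end of the path. The optimised saddle point has a single imaginary frequency of 1410i cm-1, so we are looking at a genuine pass between the two minima.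

How high is that pass? The calculation gives a 97.6 kcal/mol barrier in electronic energy above the minimum at the reactant end of the path at ωB97M-V/def2-TZVP//B3LYP-D3(BJ)/def2-SVP in the gas phase. The blind forecast of 58.0 kcal/mol for the barrier in electronic energy above the minimum at the reactant end of the path at ωB97M-V/def2-TZVP//B3LYP-D3(BJ)/def2-SVP in the gas phase was 39.6 kcal/mol too low. The two ends of the path are then separated by a reaction energy of 1.1 kcal/mol in electronic energy between the minima at the two ends of the path at ωB97M-V/def2-TZVP//B3LYP-D3(BJ)/def2-SVP in the gas phase.

Next come the distances, and we will take the migrating hydrogen to begin with. The path opens with a C8-H8 distance of 1.10 Å at the reactant end of the path and reaches a C8-H8 distance of 1.39 Å at the transition state. The forecast of 1.35 Å for C8-H8 was 0.04 Å too short, which counts as a hit. On the other side of that hydrogen, the saddle point has a C3-H8 distance of 1.53 Å, and the path closes with a C3-H8 distance of 1.10 Å at the product end of the path.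

Now do the same for the oxygen. The path opens with a C3-O4 distance of 1.44 Å at the reactant end of the path and reaches a C3-O4 distance of 2.31 Å at the transition state. The forecast of 2.00 Å for C3-O4 was 0.31 Å too short. The new bond from O4 to C8 stands at a C8-O4 distance of 2.13 Å, and the path closes with a C8-O4 distance of 1.42 Å at the product end of the path.

What moves as the molecule crosses the pass? Look at the imaginary mode. Of the stretching of the four forming and breaking bonds in the imaginary mode, C8-H8 makes up 51%, and of the stretching of the four forming and breaking bonds in the imaginary mode, C3-H8 makes up 40%. For the oxygen, of the stretching of the four forming and breaking bonds in the imaginary mode, C8-O4 makes up 6%, and of the stretching of the four forming and breaking bonds in the imaginary mode, C3-O4 makes up 2%.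

The remaining question is how far each bond has come. For that, by bond order is meant the Wiberg bond order in the IAO basis, by charge the IAO charge, at B3LYP-D3(BJ)/def2-SVP. The two forming bonds show a C3-H8 bond order of 0.33 at the transition state and a C8-O4 bond order of 0.22. The two breaking bonds show a C8-H8 bond order of 0.46 and a C3-O4 bond order of 0.18.

Put those on a common scale, bond by bond. C3-O4 has made 81% of its change in bond order, and C8-H8 has made 52% of its change in bond order. Of the forming pair, C3-H8 has made 36% of its change in bond order, and C8-O4 has made 21% of its change in bond order. Along the path C3-O4 changes before C8-O4. On average the four forming and breaking bonds stand at 47% of their change in bond order at the transition state. The blind forecast that the transition state would be central holds: the saddle point is central.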